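Let's begin with the groups on the reacting atoms, and for that you need the drawing: `Br[C:2]([CH:8]=[CH2:7])=[CH2:6].O=[N+]([O-])[C:1]#[C:9]C(F)(F)F>>O=[N+]([O-])[C:1]1=[C:9](C(F)(F)F)[CH2:6][C:2](Br)=[CH:8][CH2:7]1`. What sits where? Bromine sits on C2, between C6 and C8. The nitro group sits on C1 and the trifluoromethyl group on C9, and these two carbons share the triple bond. C6 and C7 are bare methylene ends. Partner A is `[CH2:7]=[CH:8][C:2](=[CH2:6])Br`, which bears C2, C6, C7 and C8, and partner B is `O=[N+]([O-])[C:1]#[C:9]C(F)(F)F`, which bears C1 and C9. As drawn, from left to right, this step is a Diels-Alder reaction with an alkyne as the dienophile.

Which bonds have to change? Two bonds form, C7-C1 and C6-C9. C7-C8 and C2-C6 each drop to a single bond, C8-C2 rises to a double bond, and the triple bond C1-C9 ends as a double bond. The product is a ring of six atoms, with bromine on one of its double bonds and the nitro and trifluoromethyl groups on the other.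

What might you guess from these structures alone? The forecaster reasoned that the nitro group and the trifluoromethyl group should make C9 the more electrophilic end of the triple bond. It reasoned that bromine on C2 should raise the orbital coefficient at the neighbouring end, C6. The forecaster concluded that C6-C9 would be shorter and further along than C7-C1 at the transition state. The forecaster thought that the pair of groups on the alkyne should keep the barrier moderate.

Now go to the saddle point, which has a single imaginary frequency of 286i cm-1. How far apart are the reacting atoms there? The optimised structure has lengths of 2.48 Å for C7-C1 and 2.32 Å for C6-C9 at the transition state. The forecast of 2.45 Å for C7-C1 proved 0.03 Å too short, which counts as a hit. The forecast of 2.15 Å for C6-C9 proved 0.17 Å too short.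

How far has each forming bond come? By bond order is meant the Wiberg bond order in the IAO basis, by charge the IAO charge, at B3LYP-D3(BJ)/def2-SVP. The calculation arrives at a bond order of 0.17 for C7-C1 at the transition state and a bond order of 0.25 for C6-C9. The blind forecast that C6-C9 would be further along than C7-C1 at the transition state has the numbers leaning in its favour: they put C6-C9 ahead, though not by enough on every measure for a firm call. Where does this point lie between reactants and product? On average the two forming bonds stand at 21% of their change in bond order at the transition state. The transition state is early, and the path has a single stage.

Which partner gives electrons? Partner A has given up 0.20 e of charge at the transition state, and partner B has taken up 0.20 e of charge at the transition state. Look at the frontier orbitals next: the gap from the HOMO of partner A to the LUMO of partner B at B3LYP-D3(BJ)/def2-SVP, 3.0 eV, is smaller than the gap from the HOMO of partner B to the LUMO of partner A at B3LYP-D3(BJ)/def2-SVP, 7.6 eV.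

Now for the energies: energies are given in electronic energy at ωB97M-V/def2-TZVP//B3LYP-D3(BJ)/def2-SVP in the gas phase and a barrier is counted from the separated molecules, unless something else is named. What does it cost to bend each partner into shape? The electronic distortion energy of partner A at B3LYP-D3(BJ)/def2-SVP in the gas phase, 10.5 kcal/mol, and that of partner B, 10.7 kcal/mol, are about the same. Set against that cost stands an electronic interaction energy of -17.0 kcal/mol between the two distorted partners at the transition state at B3LYP-D3(BJ)/def2-SVP in the gas phase.

How high is the barrier, then? The computed climb is a 9.6 kcal/mol barrier above the separated molecules, in electronic energy at ωB97M-V/def2-TZVP//B3LYP-D3(BJ)/def2-SVP in the gas phase. The blind forecast of 19.0 kcal/mol for the barrier in electronic energy above the separated molecules at ωB97M-V/def2-TZVP//B3LYP-D3(BJ)/def2-SVP in the gas phase proved 9.4 kcal/mol too high. And where does the step end? It ends with a reaction energy that comes to -86.1 kcal/mol between the separate, relaxed molecules of the two sides, in electronic energy at ωB97M-V/def2-TZVP//B3LYP-D3(BJ)/def2-SVP in the gas phase.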